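The question is which bonds are gone and which are new in the step `COC(=O)[C:1]1=[C:11](OC(F)(F)F)[C@@H:9]2[CH:10]=[CH:7][C@H:3]1[CH2:2][CH2:8]2>>COC(=O)[c:1]1[c:11](OC(F)(F)F)[cH:9][cH:10][cH:7][cH:3]1.[CH2:2]=[CH2:8]`, and what its reaction energy comes to.

The methyl ester group sits on C1, next to the bridgehead C3, and the trifluoromethoxy group sits on C11, next to the bridgehead C9. As drawn, from left to right, this step is a retro-Diels-Alder loss of an alkene from a bicyclooctadiene to an arene.

The left side holds one molecule, `COC(=O)[C:1]1=[C:11](OC(F)(F)F)[C@@H:9]2[CH:10]=[CH:7][C@H:3]1[CH2:2][CH2:8]2`. Its bridgeheads C9 and C3 each carry one hydrogen and are spanned by three two-carbon bridges: the substituted double bond C11-C1, the unsubstituted double bond C7-C10, and the saturated C2-C8 unit. The right side holds two molecules: the arene `COC(=O)c1ccccc1OC(F)(F)F`, with the ester and trifluoromethoxy groups on neighbouring ring carbons, and ethene, `C=C`.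

Two bonds break: C9-C8 and C3-C2. Every pair of atoms bonded on the right is already bonded on the left, and what is new lies in the type of bond. C2-C8, a single bond between two methylene ends, rises to a double bond and is the carbon skeleton of ethene. C9-C11, C9-C10, C1-C3 and C3-C7 gain double-bond character as ring bonds of the arene. C11-C1 and C7-C10, drawn as double bonds on the left, become ring bonds of the arene too. C9 and C3, drawn as stereocentres on the left, are ring carbons with one hydrogen each on the right, and the arene has no stereocentre.

Each reaction energy is the difference between the separate, relaxed molecules of the two sides: what the product side has, less what the reactant side has; the level is B3LYP-D3(BJ)/def2-SVP in the gas phase, for geometries and harmonic frequencies too; in this class one molecule becomes two; 298.15 K, every species an ideal gas at 1 atm. This step has an electronic reaction energy of 0.9 kcal/mol; in free energy it stands at -15.8 kcal/mol: a correction of -16.7 kcal/mol. One molecule ends as two, so vibration has turned into free motion: the entropy term alone comes to -13.4 kcal/mol; the rest of the correction, -3.3 kcal/mol, is zero-point energy and thermal enthalpy. Leaving the class aside and counting all 8,144 computed steps in which one molecule becomes two, none larger than 24 non-hydrogen atoms, the corrections centre on a median of -15.1 kcal/mol, with four in five between -17.1 kcal/mol and -13.3 kcal/mol; without a class to go by, the estimate is the electronic reaction energy less 15.1 kcal/mol, give or take 2.0 kcal/mol. That margin comes from the steps counted, most of which lose a small molecule, and does not hold for every class: many steps that split a molecule take off about 18 kcal/mol. Counting this class alone, 149 steps give a median correction of -16.5 kcal/mol, four in five between -17.0 kcal/mol and -15.8 kcal/mol; the step told here stands inside that range. The class's rule gives a further step's reaction energy in free energy as its electronic reaction energy less 16.5 kcal/mol, give or take 0.7 kcal/mol, that range's farthest reach from its median; such a margin covers the correction alone and says nothing of how accurate either reaction energy is. For this step the coarser estimate is -14.2 kcal/mol, the computed value -15.8 kcal/mol: 1.6 kcal/mol away, inside the coarser rule's margin of 2.0 kcal/mol. Worked with the class's median, 0.9 kcal/mol less 16.5 kcal/mol comes to -15.6 kcal/mol, 0.2 kcal/mol from the computed -15.8 kcal/mol, inside the class's margin of 0.7 kcal/mol; of the two the class's rule lands nearer.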